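`C/[C:9]([CH:6]=[CH2:4])=[CH:8]\COC/[CH:7]=[CH:5]/Cl`

Chlorine sits on C5 and a methyl group sits on C9 in `C/[C:9]([CH:6]=[CH2:4])=[CH:8]\COC/[CH:7]=[CH:5]/Cl>>C[C:9]1=[CH:6][CH2:4][C@@H:5](Cl)[C@@H:7]2COC[C@H:8]12`. C5 is doubly bonded to C7, and C7 carries a methylene group. C8 is doubly bonded to C9 and carries a second methylene group, and one oxygen links these two methylene groups. C9 also bears a vinyl unit, made up of C6 and C4, and the end carbon C4 has no substituent.

Which bonds change on the way to the product? Two bonds form: C4-C5 and C8-C7. C6-C9 rises to a double bond. C4-C6 drops to a single bond, C9-C8 drops to a single bond, and so does C5-C7. The step drawn here, read from left to right, is an intramolecular Diels-Alder reaction. The product holds a six-membered ring of carbon atoms fused to a five-membered ring that contains the oxygen, with chlorine and methyl still on their carbons. At the saddle point the ring fusion is cis.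

How high does the saddle point lie above the reactant? Unless something else is named, barriers are counted from the reactant at its lowest located minimum and given in electronic energy, in the gas phase, at ωB97M-V/def2-TZVP//B3LYP-D3(BJ)/def2-SVP. For this step the calculation finds a barrier of 28.8 kcal/mol at ωB97M-V/def2-TZVP//B3LYP-D3(BJ)/def2-SVP in the gas phase, in electronic energy, above the reactant at its lowest located minimum.

Does that number stay put when the structures are kept and the method for the energy changes? With the saddle point and the minima on both sides kept as optimised at B3LYP-D3(BJ)/def2-SVP, the barrier in electronic energy above the reactant at its lowest located minimum in the gas phase comes to 23.8 kcal/mol at B3LYP-D3(BJ)/def2-SVP, 26.1 kcal/mol at M06-2X/6-31G(d), 21.6 kcal/mol at PBE0-D3(BJ)/def2-SVP, 29.8 kcal/mol at ωB97X-D/6-311+G(d,p) and 28.8 kcal/mol at ωB97M-V/def2-TZVP. Taken one at a time, from B3LYP-D3(BJ)/def2-SVP to M06-2X/6-31G(d)//B3LYP-D3(BJ)/def2-SVP the barrier, counted from the reactant at its lowest located minimum, rises by 2.3 kcal/mol; both barriers are in electronic energy in the gas phase. Next, from B3LYP-D3(BJ)/def2-SVP to PBE0-D3(BJ)/def2-SVP//B3LYP-D3(BJ)/def2-SVP the barrier, counted from the reactant at its lowest located minimum, falls by 2.2 kcal/mol; both barriers are in electronic energy in the gas phase. Then, from B3LYP-D3(BJ)/def2-SVP to ωB97X-D/6-311+G(d,p)//B3LYP-D3(BJ)/def2-SVP the barrier, counted from the reactant at its lowest located minimum, rises by 6.0 kcal/mol; both barriers are in electronic energy in the gas phase.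

Does a surrounding medium move the barrier? For the first of two solvents, the barrier, counted from the reactant at its lowest located minimum, moves by 0.1 kcal/mol on the way from the gas phase into a conductor-like polarizable continuum model of acetonitrile, at B3LYP-D3(BJ)/def2-SVP, in electronic energy: the two values count as about the same. With the second model of that solvent, the barrier, counted from the reactant at its lowest located minimum, moves by 0.0 kcal/mol on the way from the gas phase into the SMD (solvation model based on density) continuum model of acetonitrile, at B3LYP-D3(BJ)/def2-SVP, in electronic energy: the two values count as about the same. For the other solvent, the barrier, counted from the reactant at its lowest located minimum, moves by 0.0 kcal/mol on the way from the gas phase into a conductor-like polarizable continuum model of toluene, at B3LYP-D3(BJ)/def2-SVP, in electronic energy: the two values count as about the same. With its second model, the barrier, counted from the reactant at its lowest located minimum, moves by 0.1 kcal/mol on the way from the gas phase into the SMD (solvation model based on density) continuum model of toluene, at B3LYP-D3(BJ)/def2-SVP, in electronic energy: the two values count as about the same.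

Where does the step lead, once both new bonds stand? The step has a reaction energy of -44.9 kcal/mol at B3LYP-D3(BJ)/def2-SVP in the gas phase, in electronic energy, between the minima at the two ends of the path. The step shows a reaction energy of -47.8 kcal/mol at ωB97M-V/def2-TZVP//B3LYP-D3(BJ)/def2-SVP in the gas phase, in electronic energy, between the minima at the two ends of the path.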